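The first thought on seeing the structures would go to the trifluoromethyl group on the diene. The reaction as drawn is `FC(F)(F)[C:3]([CH:4]=[CH2:5])=[CH2:7].C/[N:1]=[CH:9]/C1OCCO1>>C[N:1]1[CH2:5][CH:4]=[C:3](C(F)(F)F)[CH2:7][C@H:9]1C1OCCO1`. The step drawn here, read from left to right, is a hetero-Diels-Alder reaction of a diene with a heterodienophile. Partner A is `[CH2:5]=[CH:4][C:3](=[CH2:7])C(F)(F)F`, which bears C3, C4, C5 and C7, and partner B is `C/[N:1]=[CH:9]/C1OCCO1`, which bears N1 and C9. In partner A, C3 carries the trifluoromethyl group and is bonded to C7 and C4, and C4 is bonded to C5; C5 and C7 are the methylene ends. In partner B, N1 carries a methyl group and C9 carries an acetal group, a five-membered ring with two oxygen atoms. The new bonds are C7-C9 and C5-N1, and a six-membered ring closes. In the product, C3-C4 rises to a double bond, while C7-C3, C4-C5 and C9-N1 each drop to a single bond.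

The forecaster reasoned that the trifluoromethyl group would withdraw electron density and make partner A a weaker donor than a plain hydrocarbon diene. The forecaster judged that the methyl group and the acetal group would do little to activate the carbon-nitrogen double bond of partner B. The forecaster concluded that the partners would be poorly matched and that the orbital gap should not be small. The barrier should therefore stand above that of an activated pair. The two new bonds should also differ at the transition state. The forecaster reasoned that C9 would be the more electrophilic end of the imine and that C7-C9 should be the more advanced bond. N1 was thought to be the less willing partner, and C5-N1 should be the longer bond. With both forming bonds still stretched and the diene only partly flattened, the transition state should lie in the central region.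

The saddle point of the calculation has a single imaginary frequency of 453i cm-1, and along the path the bonds change in one stage. Energies come next. For these, unless something else is named, an energy here is an electronic energy at ωB97M-V/def2-TZVP on geometries from B3LYP-D3(BJ)/def2-SVP in the gas phase and a barrier is counted from the separated molecules. A first figure for the climb is a 10.1 kcal/mol barrier at B3LYP-D3(BJ)/def2-SVP in the gas phase, in electronic energy, above the separated molecules. The second figure is a 19.0 kcal/mol barrier at ωB97M-V/def2-TZVP//B3LYP-D3(BJ)/def2-SVP in the gas phase, in electronic energy, above the separated molecules. The blind forecast of 27.0 kcal/mol for the barrier in electronic energy above the separated molecules at ωB97M-V/def2-TZVP//B3LYP-D3(BJ)/def2-SVP in the gas phase turned out 8.0 kcal/mol too high. Over the whole step, the calculation has a reaction energy of -39.4 kcal/mol at ωB97M-V/def2-TZVP//B3LYP-D3(BJ)/def2-SVP in the gas phase, in electronic energy, between the separate, relaxed molecules of the two sides. The cost of reshaping each molecule is the next question. The electronic distortion energy of partner B at B3LYP-D3(BJ)/def2-SVP in the gas phase, 9.2 kcal/mol, is smaller than that of partner A, 20.4 kcal/mol. Against these costs stands an electronic interaction energy of -19.6 kcal/mol between the two distorted partners at the transition state at B3LYP-D3(BJ)/def2-SVP in the gas phase.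

The geometry of the saddle point comes after the energies. The new carbon-carbon contact appears as C7-C9 at 2.31 Å at the transition state. The forecast of 2.14 Å for C7-C9 turned out 0.17 Å too short. The new carbon-nitrogen contact appears as C5-N1 at 2.02 Å. The forecast of 2.32 Å for C5-N1 turned out 0.30 Å too long. These two contacts finish as C7-C9 at 1.55 Å at the product end of the path and C5-N1 at 1.46 Å.

How far have the bonds come at this point? Here, by bond order is meant the Wiberg bond order in the IAO basis, by charge the IAO charge, at B3LYP-D3(BJ)/def2-SVP. The bond order of C7-C9 at the transition state, 0.31, is smaller than that of C5-N1, 0.43. Within the four-carbon chain of the diene, the calculation has C3-C4 with a bond order of 1.34 at the transition state, C7-C3 with a bond order of 1.50 and C4-C5 with a bond order of 1.44. The imine link stands as C9-N1 with a bond order of 1.55. At the methylene ends of the diene, the charges run from -0.26 e on C7 at the reactant end of the path to -0.31 e on C7 at the transition state, and from -0.26 e on C5 at the reactant end of the path to -0.17 e on C5 at the transition state. For the new bonds, C7-C9 stands at 32% of its change in bond order, and C5-N1 stands at 43% of its change in bond order. The forecast that C7-C9 would be the more advanced bond and C5-N1 the longer one does not hold. The two forming bonds have made 37% of their change in bond order on average. The blind forecast that the transition state would be central does not hold: this is an early transition state.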